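`C=C[C:9]#[N+:6][O-:8].C/[CH:7]=[N:5]/c1ccccc1`

What does one vinyl group on C9 do to the moment at which this ring closes?

Let us put the reaction on the board with the group in place: `C=C[C:9]#[N+:6][O-:8].C/[CH:7]=[N:5]/c1ccccc1>>C=C[C:9]1=[N:6][O:8][C@@H:7](C)[N:5]1c1ccccc1`. We call this the vinyl member. Beside it we write the hydrogen member, where a hydrogen stands on C9 in place of the vinyl group: `[CH:9]#[N+:6][O-:8].C/[CH:7]=[N:5]/c1ccccc1>>C[C@@H:7]1[O:8][N:6]=[CH:9][N:5]1c1ccccc1`. The second reactant, `C/C=N/c1ccccc1`, is common to both.

We read the drawing slowly. The reacting chain runs C9, N6, O8, and the other molecule offers the double bond N5-C7. C9-N5 forms as one new bond, O8-C7 forms as the other, C9-N6 drops from a triple to a double bond, and N5-C7 drops to a single bond. Two bonds form, and a five-membered ring closes. The group we changed stands directly on C9, an atom that gains a bond. O8 stands two bonds away from C9, through N6.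

That leaves us with three questions. How high is the barrier for each member? Does C9-N5, at the carbon we touched, respond at the transition state? And what of O8-C7, at the other end of the chain?

We begin with the energies, and we fix our terms: what follows is electronic energy at ωB97M-V/def2-TZVP on geometries from B3LYP-D3(BJ)/def2-SVP in the gas phase wherever nothing else is named, with each barrier counted from the separated molecules. In the calculation, going from the hydrogen member to the vinyl member lowers the barrier in electronic energy above the separated molecules at ωB97M-V/def2-TZVP//B3LYP-D3(BJ)/def2-SVP in the gas phase by 3.7 kcal/mol, from 11.6 kcal/mol to 7.9 kcal/mol.

Now we go to the transition states, one bond at a time, and here too we fix our terms: bond orders are Wiberg bond orders in the IAO basis, at B3LYP-D3(BJ)/def2-SVP. We start at the carbon that carries the group. The hydrogen member has lengths of 1.99 Å for C9-N5 and 2.50 Å for O8-C7 at the transition state of the hydrogen member, and the vinyl member has lengths of 2.01 Å for C9-N5 and 2.42 Å for O8-C7 at the transition state of the vinyl member. Setting the two structures side by side, we find that the two members are about the same in the C9-N5 distance, the mean share of their change in bond order that the two forming bonds have made and the synchronicity, all at the transition state.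

We turn to the bond at the other end of the chain. Here O8-C7 at the transition state of the hydrogen member, 2.50 Å, is longer than that bond at the transition state of the vinyl member, 2.42 Å.

Next we place both saddle points on the path: the transition state is early in both members. Where does the step end? Our computed values tell us that the reaction energy in electronic energy between the separate, relaxed molecules of the two sides at ωB97M-V/def2-TZVP//B3LYP-D3(BJ)/def2-SVP in the gas phase for the hydrogen member, -44.6 kcal/mol, and that for the vinyl member, -44.7 kcal/mol, are about the same.

We can also look at the level behind the geometries, where the barrier in electronic energy above the separated molecules at B3LYP-D3(BJ)/def2-SVP in the gas phase for the hydrogen member, 8.0 kcal/mol, is higher than that for the vinyl member, 3.9 kcal/mol.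

And the O8-C7 distance at the transition state: does it go along with the barrier here?

In this pair the lower barrier in electronic energy above the separated molecules at ωB97M-V/def2-TZVP//B3LYP-D3(BJ)/def2-SVP in the gas phase goes with the shorter O8-C7 distance at the transition state.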